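Student: How high is the barrier for `C[C:9](C)=[CH:7]O.C[C:4](=O)[NH2:8]>>C[C:4](=O)[CH:7](O)[C:9](C)(C)[NH2:8]`, and how much does that number depend on the level of theory?

Tutor: Start with the bonds that have to change. C4-C7 and N8-C9 are the two new bonds, C4-N8 is lost, and C9-C7 drops to a single bond. Now look at the atoms that carry them. In the left-hand molecule, C7 bears the hydroxyl group and one hydrogen, and C9 bears two methyl groups. In the right-hand molecule, C4 bears a methyl group, the carbonyl oxygen and the amino nitrogen N8. In the product, C4 keeps its methyl group and its oxygen and is bonded to C7, while the amino group stands on C9 beside the two methyl groups. The carbon-nitrogen bond of one molecule has been carried across the double bond of the other.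

The reacting atoms C4, C7, C9 and N8 form a ring of four atoms at the saddle point. That saddle point and the minima on both sides were optimised at B3LYP-D3(BJ)/def2-SVP, and every other level is a single point on those geometries.

Two questions are open. How high is the barrier at each level? And how far does each single-point number stand from the one at the geometry's own level?

For the energies, the level is B3LYP-D3(BJ)/def2-SVP in the gas phase and the energies are given in electronic energy, unless something else is named; a barrier is counted from the separated molecules. At the geometry's own level, the calculation finds a barrier of 43.4 kcal/mol in electronic energy above the separated molecules at B3LYP-D3(BJ)/def2-SVP in the gas phase. Now take the single points, one functional after another. The first is a barrier of 51.2 kcal/mol in electronic energy above the separated molecules at B3LYP/def2-SVP//B3LYP-D3(BJ)/def2-SVP in the gas phase. Next comes a barrier of 49.3 kcal/mol in electronic energy above the separated molecules at M06-2X/def2-TZVP//B3LYP-D3(BJ)/def2-SVP in the gas phase.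

Now set each of these beside the geometry's own level, in the same order. In electronic energy in the gas phase, the change from B3LYP-D3(BJ)/def2-SVP to B3LYP/def2-SVP//B3LYP-D3(BJ)/def2-SVP raises the barrier, counted from the separated molecules, by 7.8 kcal/mol. Then, for the remaining level, in electronic energy in the gas phase, the change from B3LYP-D3(BJ)/def2-SVP to M06-2X/def2-TZVP//B3LYP-D3(BJ)/def2-SVP raises the barrier, counted from the separated molecules, by 5.9 kcal/mol.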